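When I look at a step like this, I start with what hangs on the reacting atoms. The first partner is `N#CC[C:3]#[N+:1][S-:8]`, a short chain that ends in sulfur. S8 bears the formal negative charge and N1 the formal positive one. N1 sits between S8 and C3, and C3 carries a methylene with a cyano group on its far end. The second partner is `CC(=O)O[CH:6]=[C:7](C)C`. C6 carries the ester oxygen of an acetate and one hydrogen, while C7 carries two methyl groups.

The drawn product is `CC(=O)O[C@@H:6]1[S:8][N:1]=[C:3](CC#N)[C:7]1(C)C`, a five-membered ring of S8, N1, C3, C7 and C6. The acetate stays on C6, the two methyl groups stay on C7, and the cyano side chain stays on C3. C3-C7 and S8-C6 form, C7-C6 drops to a single bond, and C3-N1 drops from a triple to a double bond.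

As drawn, from left to right, this step is a 1,3-dipolar cycloaddition of a nitrile sulfide to an alkene.

The saddle point and the minima on both sides were optimised at B3LYP-D3(BJ)/def2-SVP. Every other level in what follows is a single point on those geometries. How high is the barrier at each of these levels? How far apart do the numbers lie?

What follows is electronic energy at B3LYP-D3(BJ)/def2-SVP in the gas phase wherever nothing else is named, with each barrier counted from the separated molecules. Getting these two molecules over the saddle point takes a 3.9 kcal/mol barrier in electronic energy above the separated molecules at B3LYP-D3(BJ)/def2-SVP in the gas phase. The first of the single points comes to a 6.8 kcal/mol barrier in electronic energy above the separated molecules at B3LYP-D3(BJ)/def2-TZVP//B3LYP-D3(BJ)/def2-SVP in the gas phase. The second comes to an 8.6 kcal/mol barrier in electronic energy above the separated molecules at M06-2X/6-31G(d)//B3LYP-D3(BJ)/def2-SVP in the gas phase.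

What about the ring product itself? For the full change from starting materials to ring, the calculation finds a reaction energy of -49.1 kcal/mol in electronic energy between the separate, relaxed molecules of the two sides at B3LYP-D3(BJ)/def2-SVP in the gas phase. The first single point gives a reaction energy of -46.3 kcal/mol in electronic energy between the separate, relaxed molecules of the two sides at B3LYP-D3(BJ)/def2-TZVP//B3LYP-D3(BJ)/def2-SVP in the gas phase. The second gives a reaction energy of -55.7 kcal/mol in electronic energy between the separate, relaxed molecules of the two sides at M06-2X/6-31G(d)//B3LYP-D3(BJ)/def2-SVP in the gas phase.

Anyone quoting this barrier has to name its level alongside it, so I want the gaps spelled out, in the same order as before. For the first single point, set against B3LYP-D3(BJ)/def2-SVP, B3LYP-D3(BJ)/def2-TZVP//B3LYP-D3(BJ)/def2-SVP raises the barrier, counted from the separated molecules, by 2.9 kcal/mol, both in electronic energy in the gas phase. For the second, set against B3LYP-D3(BJ)/def2-SVP, M06-2X/6-31G(d)//B3LYP-D3(BJ)/def2-SVP raises the barrier, counted from the separated molecules, by 4.7 kcal/mol, both in electronic energy in the gas phase. Outside that comparison, ωB97M-V/def2-TZVP, which benchmarks usually find more accurate, gives this step a barrier of 9.2 kcal/mol and a reaction energy of -58.9 kcal/mol on the same geometries.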